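`c1cc(-c2ccoc2)[n:3][c:5]([N:1]=[N+:4]=[N-:8])c1>>c1cc(-c2ccoc2)[n:3]2[n:8][n:4][n:1][c:5]2c1`

`CC(C)(C)Oc1ccc[c:5]([N:1]=[N+:4]=[N-:8])[n:3]1>>CC(C)(C)Oc1ccc[c:5]2[n:1][n:4][n:8][n:3]12`

The two reactions shown share their class: either one, taken from left to right as drawn, is an azide-tetrazole ring closure.

The 3-furyl member and the tert-butoxy member both have on the left-hand side a pyridine ring that carries an azide chain on C5, the ring carbon bonded to the ring nitrogen N3. The chain runs from N1, attached to C5, through N4 to the terminal atom N8, with a formal positive charge on N4 and a formal negative charge on N8. On the right-hand side of each reaction stands one neutral bicyclic molecule: a five-membered tetrazole ring, made of C5, N1, N4, N8 and N3, fused to the six-membered ring along the bond between C5 and N3. The new bond is N3-N8, which closes that ring, and no bond between two atoms is gone; the formal charges of the left-hand side are absent from the right-hand side. The 3-furyl member bears a furan ring joined by a carbon-carbon bond, and the tert-butoxy member bears a tert-butyl group joined through oxygen. On each side of each reaction this group stands on the other ring carbon bonded to N3: next to N3, an atom whose bonds change, and separated from C5 by N3.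

A difference of 1.0 kcal/mol or less is too close to call; above that, the lower reaction energy is the more negative or less positive one; both reaction energies are defined alike: the difference between the reactant and the product, each at its lowest located minimum, with the left-hand side subtracted; the four numbers rest on the structures optimised at B3LYP-D3(BJ)/def2-SVP; gas phase and electronic energy are common to the four reaction energies.

At B3LYP/def2-SVP the reaction energy of the 3-furyl member is 1.4 kcal/mol and that of the tert-butoxy member 9.8 kcal/mol: the 3-furyl member is lower in reaction energy by 8.4 kcal/mol.

For the reaction energy at B3LYP-D3(BJ)/def2-SVP the calculation returns 0.0 kcal/mol for the 3-furyl member and 8.5 kcal/mol for the tert-butoxy member: a difference of 8.5 kcal/mol, and the 3-furyl member lies lower.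

Subtracting the 3-furyl member's reaction energy from the tert-butoxy member's gives the energy of a formal exchange: the tert-butoxy member's reaction forwards, the 3-furyl member's backwards.

As the level changes, the 3-furyl member's reaction energy shifts by -1.4 kcal/mol, the tert-butoxy member's by -1.3 kcal/mol; the difference was +8.4 kcal/mol and becomes +8.5 kcal/mol: a change of 0.1 kcal/mol.

In this class, where 447 pairs of 391 reactions are counted, a reaction energy shifts by 0.7 kcal/mol in the median, a difference by 0.1 kcal/mol (sizes only); eight in ten differences change by 0.1 kcal/mol at most; 166 pairs can be ranked at B3LYP/def2-SVP, and at B3LYP-D3(BJ)/def2-SVP the ranking is unchanged in 159, reversed in none and lost, as too close, in 7; this pair was itself counted for the class.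

On a further pair from this class, estimate the difference at B3LYP-D3(BJ)/def2-SVP by the one at B3LYP/def2-SVP; eight times out of ten the two lie within 0.1 kcal/mol; the lower member stays the lower in 159 of 166 pairs that can be ranked; one reaction energy alone shifts by 0.7 kcal/mol in the median, at least double the 0.1 kcal/mol of a difference; the counts compare one setting with the other and give no verdict on either level.

For this pair the rule is off by 0.1 kcal/mol, a miss within the 0.1 kcal/mol that covers eight pairs in ten; at B3LYP/def2-SVP as at B3LYP-D3(BJ)/def2-SVP, the lower reaction energy belongs to the 3-furyl member.

How often such an estimate holds was counted on some computed cases of the class; for further cases it may hold less often.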